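Here is my step, `C=CC[N+:3](=[CH2:8])[O-:9].C[C:6]([N+](=O)[O-])=[CH2:7]>>C=CC[N:3]1[CH2:8][C@@:6](C)([N+](=O)[O-])[CH2:7][O:9]1`: how far does its barrier move between two kinds of calculation, and what do I allow for on a next step of its class?

Start with the bonds: C8-C6 forms, O9-C7 forms, C8-N3 drops to a single bond, and C6-C7 drops to a single bond. The step drawn here, read from left to right, is a 1,3-dipolar cycloaddition of a nitrone to an alkene.

Now take the two molecules in turn, as they are drawn. In the nitrone, N3 carries the positive formal charge and three substituents: an allyl group, the doubly bonded methylene carbon C8, and O9, which carries the negative formal charge. C8 bears two hydrogens. The carbon-carbon double bond of the allyl group stands outside the reacting atoms and is drawn unchanged on the product side.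

The alkene has two unlike ends. C7 is a methylene end with two hydrogens. C6 bears no hydrogen: it carries a methyl group and a nitro group, and the formal charges of the nitro group stay as they are across the arrow. The pairing of the ends can be read off the labels: C8 of the nitrone goes to the substituted end C6, and O9 goes to the methylene end C7.

At the saddle point the reacting atoms N3, C8, C6, C7 and O9 form a ring of five atoms, and the shape is endo.

The product holds a new five-membered ring in which nitrogen and oxygen are neighbours. N3 and O9 are now neutral, N3 keeps the allyl group, and C6 is a stereocentre drawn with one defined configuration, bearing the methyl group, the nitro group, C7 and C8.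

Gas phase, electronic energies, barriers from the complex of the two partners; the geometries come from B3LYP-D3(BJ)/def2-SVP. The two molecules first bind to a complex that lies 8.2 kcal/mol below them at M06-2X/def2-TZVP; from the separated molecules the saddle point stands at 4.7 kcal/mol: the barriers here count from the complex, where the climb starts. -0.3 kcal/mol: by so much this step's barrier moves from M06-2X/def2-TZVP, 12.9 kcal/mol, to ωB97M-V/def2-TZVP, 12.6 kcal/mol. Eight of ten of the 386 steps of its class computed alike show a move between -1.1 kcal/mol and -0.1 kcal/mol, with a median of -0.7 kcal/mol: this step lies inside that span. Add the class's median to a barrier at M06-2X/def2-TZVP: in eight of ten or more of these steps the sum lay within 0.6 kcal/mol of the barrier at ωB97M-V/def2-TZVP; on a next step of the class allow for as much. On this step itself 12.9 kcal/mol with the median added gives 12.2 kcal/mol, 0.4 kcal/mol from the 12.6 kcal/mol at ωB97M-V/def2-TZVP: within that allowance; without the median added the miss is 0.3 kcal/mol; this step is itself among the 386 steps counted.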